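`CCOC(=O)/[CH:8]=[CH:5]/[O:3][CH2:4][C:6]#[CH:2]>>CCOC(=O)[C@H:8]([CH:2]=[C:6]=[CH2:4])[CH:5]=[O:3]`

`CC(C)(C)/[CH:8]=[CH:5]/[O:3][CH2:4][C:6]#[CH:2]>>CC(C)(C)[C@H:8]([CH:2]=[C:6]=[CH2:4])[CH:5]=[O:3]`

Each of the two reactions drawn here, read from left to right, is a propargyl Claisen-type [3,3]-sigmatropic rearrangement to an allene.

Same in both: the chain of reacting atoms C8, C5, O3, C4, C6, C2. Each reactant is a propargyl vinyl ether. C8 and C5 share a double bond, O3 bridges C5 and the methylene carbon C4, and C4 carries C6, which is triple-bonded to the terminal carbon C2. The bond changes are identical in the ethoxycarbonyl member and the tert-butyl member: C8-C2 forms and O3-C4 breaks. C5-O3 rises to a double bond, C8-C5 drops to a single bond, C4-C6 gains double-bond character, and C6-C2 drops to a double bond. At the transition state the reacting atoms form a ring of six atoms. The one changed group is on C8: the ethoxycarbonyl member has an ethyl ester there, attached through its carbonyl carbon, and the tert-butyl member has a tert-butyl group, attached through its quaternary carbon. So the group sits directly on an atom that gains a bond. In each product C8 is a stereocentre bearing a hydrogen, that group, the aldehyde carbon C5 with its oxygen O3, and C2, one end of an allene running C2, C6, C4 and ending in a methylene.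

Both media use one set of geometries, optimised in the gas phase; two barriers that lie 1.0 kcal/mol or less apart count as too close to call; the zero of both barriers is the reactant at its lowest located minimum; electronic energy and the level B3LYP-D3(BJ)/def2-SVP apply to every barrier here. The ethoxycarbonyl member comes to a barrier of 30.2 kcal/mol in the gas phase, the tert-butyl member to one of 28.0 kcal/mol: the tert-butyl member has the lower barrier, by 2.2 kcal/mol. In a conductor-like polarizable continuum model of toluene one finds a barrier of 30.4 kcal/mol for the ethoxycarbonyl member and of 28.0 kcal/mol for the tert-butyl member; the gap is 2.4 kcal/mol, and the lower barrier is the tert-butyl member's. From the gas phase to the conductor-like model of toluene the ethoxycarbonyl member's barrier moves by +0.2 kcal/mol and the tert-butyl member's by 0.0 kcal/mol; taken as the tert-butyl member's barrier less the ethoxycarbonyl member's, the gap is -2.2 kcal/mol in the gas phase and -2.4 kcal/mol in the conductor-like model of toluene, a move of 0.2 kcal/mol. Among 79 counted pairs that 54 reactions of the class form, a single barrier moves by a median of 0.3 kcal/mol, the gap of a pair by a median of 0.2 kcal/mol, signs left aside; eight of ten gaps stay within 0.3 kcal/mol; the order that is called in the gas phase, in 64 pairs, stands in the conductor-like model of toluene in 64, is turned round in none and is too close to call in none; the count takes in this pair too. Turning to a further pair of the class, carry the gap over from the gas phase to the conductor-like model of toluene unchanged and allow 0.3 kcal/mol, which covers eight cases of ten; a single barrier moves further, though by less than twice as much: 0.3 kcal/mol in the median against 0.2 kcal/mol; what is counted is what the change of medium does to a pair's gap, not the error of the continuum model. Here the gap moves by 0.2 kcal/mol, which is within the allowance of 0.3 kcal/mol; the order of the two holds, with the tert-butyl member the lower in the gas phase as in the conductor-like model of toluene.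

How often such an estimate holds was counted on some computed cases of the class; for further cases it may hold less often.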